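Reacting atoms first, as drawn in `N[CH2:4][NH:5][CH3:6]>>N[CH-:4][NH+:5]=[CH2:6].[H][H]`: C4 is a methylene carbon bearing an amino group, N5 is an amine nitrogen with one hydrogen of its own, and C6 is a methyl carbon on N5. In this step, as in every member of its class, a hydrogen-hydrogen bond forms, two carbon-hydrogen bonds break and a carbon-nitrogen single bond becomes a double bond; the members are steps that start from one molecule, all from two public data sets and recomputed here. Of a structure only the changing bonds, and which of them have an atom in common, decide on membership; 7 non-hydrogen atoms is the largest member's size. The reactant `[CH3:6][NH:5][CH2:4]N` is a small open-chain diamine: two nitrogens share C4, the amino nitrogen at one end of the chain and N5 in the middle, and the chain ends in C6. It has no ring and no formal charge. Of the two hydrogens on C4, H4 is the reacting one; of the three on C6, H6 is. C4-H4 breaks and C6-H6 breaks, and H4-H6 forms in the same step, joining two hydrogens that are drawn on different carbons. C4 and C6 have no bond to each other; N5 is the atom that links them. At the saddle point the reacting atoms C4, N5, C6, H6 and H4 form a ring of five atoms. Two molecules come out of the step: molecular hydrogen and `[CH2:6]=[NH+:5][CH-:4]N`. In the organic product C6-N5 rises to a double bond, C6 is a methylene end, N5 bears a positive formal charge, and C4, with one hydrogen and the amino group, bears a negative formal charge. The two formal charges cancel, leaving the molecule neutral overall. Measured from the minimum at the reactant end of the path, the two barriers share one level, B3LYP-D3(BJ)/def2-SVP, which also gave geometries and harmonic frequencies; the gas counts as ideal, 1 atm, 298.15 K; in this class one molecule passes through the saddle point. A Gibbs free energy of activation adds to the electronic barrier the changes in zero-point energy, thermal enthalpy and, times minus the temperature, entropy. This step has an electronic barrier of 66.9 kcal/mol; in free energy it stands at 61.2 kcal/mol: a correction of -5.7 kcal/mol. 40 steps of the class are counted: their median correction is -5.8 kcal/mol, and four of five run from -6.7 kcal/mol to -4.6 kcal/mol; this step's correction lies inside that range. With only the electronic barrier of a further step in hand: take off 5.8 kcal/mol, keep 1.2 kcal/mol as margin; at least four of five counted steps lay inside. Tried on this step: 66.9 kcal/mol with 5.8 kcal/mol taken off comes to 61.1 kcal/mol; the calculation gives 61.2 kcal/mol: 0.1 kcal/mol off, inside the margin. This step's electronic barrier is better taken from ωB97M-V/def2-TZVP, which on the same geometries gives 75.4 kcal/mol.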